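`COC/[N:2]=[C:3](\C)[O:9][C:8](C)=O>>COC[N:2]([C:3](C)=[O:9])[C:8](C)=O`

`CC(C)C/[N:2]=[C:3](\C)[O:9][C:8](C)=O>>CC(C)C[N:2]([C:8](C)=O)[C:3](C)=[O:9]`

The two reactions drawn here belong to one class: read from left to right, each is a Mumm rearrangement.

Same in both the methoxymethyl member and the isobutyl member: the reacting core. Each reactant is an open chain in which C3 carries a methyl group, is doubly bonded to N2 and is singly bonded to O9. O9 in turn carries an acetyl group through its carbonyl carbon C8, giving the connected run N2, C3, O9, C8. In the reaction N2-C8 forms and O9-C8 breaks, handing the acetyl group from oxygen to nitrogen. C3-O9 rises to a double bond and C3-N2 drops to a single bond. C3 and its methyl group thereby become an acetyl group as well.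

The one change is the group on N2: methoxymethyl in the methoxymethyl member, isobutyl in the isobutyl member. It sits directly on N2, an atom that gains a bond, and none of its own bonds changes. In each case a methylene carbon makes the link to N2. Past that methylene, the methoxymethyl member has a methoxy oxygen and the isobutyl member a carbon bearing two methyl groups.

The products are imides: N2 ends with two acetyl groups and its original group, three carbon neighbours in all.

The barriers are told in electronic energy, in the gas phase; either member's barrier starts from the reactant at its lowest located minimum; one set of geometries, from B3LYP-D3(BJ)/def2-SVP, serves both levels; at 1.0 kcal/mol or less a gap counts as too close to call.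

The methoxymethyl member comes to a barrier of 16.4 kcal/mol at B3LYP-D3(BJ)/def2-SVP, the isobutyl member to one of 18.3 kcal/mol: the two lie 1.9 kcal/mol apart, and the methoxymethyl member has the lower barrier.

At B3LYP-D3(BJ)/def2-TZVP the barrier is 16.4 kcal/mol for the methoxymethyl member and 18.2 kcal/mol for the isobutyl member; the gap is 1.8 kcal/mol, and the lower barrier is the methoxymethyl member's.

With the change of level the methoxymethyl member's barrier moves by 0.0 kcal/mol and the isobutyl member's by -0.1 kcal/mol; taken as the isobutyl member's barrier less the methoxymethyl member's, the gap is +1.9 kcal/mol at B3LYP-D3(BJ)/def2-SVP and +1.8 kcal/mol at B3LYP-D3(BJ)/def2-TZVP, a move of 0.1 kcal/mol.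

Among 136 counted pairs that 109 reactions of the class form, by size, the median move is 0.5 kcal/mol for a barrier and 0.2 kcal/mol for a gap, and eight gaps of ten move by 0.4 kcal/mol or less; the order that is called at B3LYP-D3(BJ)/def2-SVP, in 70 pairs, stands at B3LYP-D3(BJ)/def2-TZVP in 67, is turned round in none and is too close to call in 3; this pair is among those counted.

Turning to a further pair of the class, the gap at B3LYP-D3(BJ)/def2-TZVP is usually found within 0.4 kcal/mol of the gap at B3LYP-D3(BJ)/def2-SVP; a barrier by itself moves by 0.5 kcal/mol in the median, at least twice as far as a gap (0.2 kcal/mol); none of these numbers says how accurate either level is.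

Here the gap moves by 0.1 kcal/mol and so lies within the 0.4 kcal/mol that eight of ten keep; the pair's order holds: the methoxymethyl member has the lower barrier at B3LYP-D3(BJ)/def2-SVP and at B3LYP-D3(BJ)/def2-TZVP.

How often such an estimate holds was counted on some computed cases of the class; for further cases it may hold less often.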